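Before anyone weighs two rival paths, it pays to ask what they have in common. Both begin from the same pair of molecules, `Cc1ccc(C)o1` and `COC(=O)OCC=O`. The first is a five-membered ring holding one oxygen, with a methyl group on each carbon next to that oxygen. The second is an aldehyde with a carbonate group on the carbon beside the aldehyde carbon. With labels on the reacting atoms, the change is drawn as `C[c:5]1o[c:4](C)[cH:7][cH:8]1.COC(=O)OC[CH:2]=[O:3]>>COC(=O)OC[C@@H:2]1[C@:5]2(C)O[C@@:4](C)([CH:7]=[CH:8]2)[O:3]1`.

What must happen can be read off that drawing. Two bonds form: C5-C2 joins a methyl-bearing ring carbon to the aldehyde carbon, and C4-O3 joins the other methyl-bearing ring carbon to the aldehyde oxygen. C2-O3 drops to a single bond. C8-C7 gains double-bond character, while C4-C7 and C5-C8 drop to single bonds. The ring oxygen stays in place between C5 and C4, now as a bridge.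

So where is the fork, if the bonds are the same on both sides? It lies in the names and in the products. The exo path leads to `COC(=O)OC[C@H:2]1[O:3][C@:4]2(C)[CH:7]=[CH:8][C@@:5]1(C)O2` and the endo path to `COC(=O)OC[C@@H:2]1[O:3][C@:4]2(C)[CH:7]=[CH:8][C@@:5]1(C)O2`. Read side by side, these two strings differ in the configuration drawn at C2.

That leaves several things to be known. How far apart are the reacting atoms at each transition state? How far has each new bond come, and which one has come further? How high is each barrier, counted from the shared starting pair? Do the two products differ in energy? Progress needs a measure, and here it rests on bond orders: the bond orders are of Wiberg's kind, in the IAO basis, at B3LYP-D3(BJ)/def2-SVP.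

Start with the geometry. On both paths the reacting atoms form a ring of six atoms at the transition state. The optimised exo structure has 1.91 Å for C5-C2 and 2.02 Å for C4-O3 at the exo transition state. The optimised endo structure has 1.88 Å for C5-C2 and 2.01 Å for C4-O3 at the endo transition state.

Distances give positions, and the question of progress is still open. Where do the saddle points stand along their paths? The transition state is central in both paths. Which new bond has come further on the exo path? At the exo transition state, C5-C2 is further along than C4-O3. And on the endo path? At the endo transition state, C5-C2 is further along than C4-O3.

A height is still missing, and a height means little until its zero and its method are stated. Here is the convention for what comes next: unless the sentence names something else, read every energy as electronic energy at ωB97M-V/def2-TZVP on geometries from B3LYP-D3(BJ)/def2-SVP in the gas phase and every barrier as measured from the separated molecules. Both paths share their zero, the separated pair drawn at the start. In the calculation, from the exo path to the endo path the barrier in electronic energy above the separated molecules at ωB97M-V/def2-TZVP//B3LYP-D3(BJ)/def2-SVP in the gas phase goes down by 2.6 kcal/mol, from 20.1 kcal/mol to 17.5 kcal/mol. The verdict on the two computed barriers is plain: the endo path is favoured over the exo path, of the paths computed.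

A careful reader now asks what sets the two transition states apart. Does the answer lie in the products? The reaction energy in electronic energy between the separate, relaxed molecules of the two sides at ωB97M-V/def2-TZVP//B3LYP-D3(BJ)/def2-SVP in the gas phase on the exo path, -3.8 kcal/mol, and that on the endo path, -3.7 kcal/mol, are about the same. Does it lie in the shape of the saddle points as a whole? The two paths are about the same in the C4-O3 distance, the mean share of their change in bond order that the two forming bonds have made and the synchronicity, all at the transition state. One distance remains to be set side by side, the forming bond to the aldehyde carbon, with C5-C2 at 1.91 Å at the exo transition state against C5-C2 at 1.88 Å at the endo transition state.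

One check remains. How far does the gap hang on the method behind the energies? Taking the energies from the geometry calculation itself, the barrier in electronic energy above the separated molecules at B3LYP-D3(BJ)/def2-SVP in the gas phase on the endo path, 15.9 kcal/mol, is lower than that on the exo path, 18.3 kcal/mol.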